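`CO[C:9]([O:5][C@@H:8](Cl)[CH:6]=[CH2:1])=[CH2:4]>>CO[C:9](=[O:5])[CH2:4][CH2:1]/[CH:6]=[CH:8]/Cl`

As drawn, the reactant is a ketene acetal: a methoxy group and an allylic oxygen sit on one carbon of a terminal double bond, and the allylic carbon also bears chlorine and a vinyl group. The product is a methyl ester with a chloroalkene at the chain's other end. One bond forms, C4-C1, and one bond breaks, O5-C8. The reacting atoms close a ring of six at the transition state, in a boat shape.

Reactant end of the path, transition state, product end: in that order, the labelled atoms' IAO charges, at B3LYP-D3(BJ)/def2-SVP, in e: C4 -0.37, -0.37, -0.28; C9 0.36, 0.43, 0.52; O5 -0.34, -0.45, -0.46; C8 0.12, 0.01, -0.15; C6 -0.14, -0.19, -0.15; C1 -0.26, -0.22, -0.23.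

O5 is the oxygen that links the acetal carbon to the allylic part, and C8 is the carbon next to it that carries chlorine. In the calculation, on the way to the transition state C8 and O5 have become more negative by 0.11 e and 0.11 e: the two largest such shifts among the labelled atoms.

Of the whole shift in charge on the labelled atoms about half lies before the transition state.

Bond by bond, the Wiberg order (IAO basis, at B3LYP-D3(BJ)/def2-SVP) at the reactant end of the path, the transition state, the product end: C4-C1 0.00, 0.21, 0.99; O5-C8 0.99, 0.46, 0.00; C9-O5 0.97, 1.30, 1.77; C8-C6 1.02, 1.28, 1.90; C4-C9 1.83, 1.51, 0.97; C6-C1 1.95, 1.64, 1.02.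

C4 is the terminal methylene carbon of the ketene acetal, and C1 is the terminal methylene carbon of the vinyl group. For the two bonds that are made or cleaved, among the bonds that form or break the one furthest along at the transition state is O5-C8, which breaks, at 53% of its change in bond order; the one least far along is C4-C1, which forms, at 22%.

C8 has the vinyl carbon C6 on one side and O5 on the other, while O5 lies between C8 and the acetal carbon C9. Added up over the changing bonds that end at one atom, the Wiberg orders at the reactant end of the path, at the transition state and at the product end come to: C8 (O5-C8 and C8-C6): 2.01, 1.74, 1.90, lowest at the transition state; O5 (O5-C8 and C9-O5): 1.96, 1.76, 1.77, at the transition state neither lowest nor highest by as much as 0.10.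

For the passage of the six reacting atoms C1, C6, C8, O5, C9 and C4 through the boat ring, the calculation finds a 29.5 kcal/mol barrier in electronic energy above the reactant at its lowest located minimum at ωB97M-V/def2-TZVP//B3LYP-D3(BJ)/def2-SVP in the gas phase.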